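Which bonds have to be made and broken in `COC(=O)[CH:6]=[N+:3]=[N-:8].C1CC[C:5](=[S:7])C1>>COC(=O)[C@H:6]1[N:3]=[N:8][C:5]2(CCCC2)[S:7]1`, and what is its barrier?

As drawn, from left to right, this step is a 1,3-dipolar cycloaddition of a diazo compound to a thiocarbonyl group. Two bonds have to be made, C6-S7 and N8-C5, and none has to be broken outright: every pair of atoms joined in the reactants stays joined in the product. Take the two molecules in turn. The diazo compound `COC(=O)[CH:6]=[N+:3]=[N-:8]` is methyl diazoacetate. Its chain runs C6, N3, N8: C6 carries one hydrogen and the methyl ester group, N3 bears the formal positive charge, and N8, at the end of the chain, bears the formal negative charge. The other molecule, `[S:7]=[C:5]1CCCC1`, is cyclopentanethione, a five-membered carbon ring in which C5 carries S7 by a double bond. C5 has no hydrogen, and its two remaining bonds run to carbons of the ring.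

Each new bond joins one end of the diazo chain to one end of the thiocarbonyl group: the carbon C6 is joined to the sulfur S7, and the terminal nitrogen N8 to the carbon C5. C6-N3 drops to a single bond, and S7-C5 drops to a single bond. Between N3 and N8 the drawing shows a double bond on each side of the arrow. In the transition state the ester carbonyl group is s-cis to the reacting C6-N3 double bond, and the reacting atoms form a ring of five atoms.

The product `COC(=O)[C@H:6]1[N:3]=[N:8][C:5]2(CCCC2)[S:7]1` holds a new five-membered ring of C6, N3, N8, C5 and S7, and it has no formal charges. C5 now bears S7 and N8 and is a spiro centre shared with the carbon ring. C6 now bears S7, N3, its hydrogen and the ester group, and is drawn as a defined stereocentre.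

Geometries from B3LYP-D3(BJ)/def2-SVP; on them electronic energies in the gas phase, barriers from the separated molecules. This step's barrier is 13.0 kcal/mol at M06-2X/def2-TZVP and 11.6 kcal/mol at ωB97M-V/def2-TZVP: it moves by -1.4 kcal/mol. Its class, 34 steps computed alike, has a median of -1.2 kcal/mol for that change, with eight of ten from -1.7 kcal/mol to -0.5 kcal/mol: this step lies inside that span. In eight of ten or more of these steps the class's median, added to the barrier at M06-2X/def2-TZVP, gave the barrier at ωB97M-V/def2-TZVP to within 0.7 kcal/mol: on a next step of the class computed alike allow for that much. On this step itself 13.0 kcal/mol with the median added gives 11.8 kcal/mol, 0.2 kcal/mol from the 11.6 kcal/mol at ωB97M-V/def2-TZVP: within that allowance; without the median added the miss is 1.4 kcal/mol; this step is itself among the 34 steps counted.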